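Groups on the reacting atoms, straight off the drawing: `O=[c:6]1[o:1][n:9][c:4]([CH2:5]c2ccc(-c3ccco3)cc2)[o:3]1>>O=[C:6]=[O:1].c1coc(-c2ccc([CH2:5][N:9]=[C:4]=[O:3])cc2)c1`. The step drawn here, read from left to right, is a loss of carbon dioxide from a dioxazolone to an isocyanate (the Lossen type).

The left side is one molecule, built on a five-membered ring of two carbons, two oxygens and one nitrogen. C4 sits between N9 and O3 and carries the ring's one substituent, the methylene carbon C5. C6 sits between O1 and O3 and carries a carbonyl oxygen outside the ring, which has no label. N9 has O1 on one side and C4 on the other, and nothing else is attached to it. C5 bears two hydrogens, and its remaining bond goes to a benzene ring. Para to C5 on that benzene ring is a furan ring, joined through the carbon next to the furan oxygen.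

The right side has two separate molecules. One is carbon dioxide, `O=[C:6]=[O:1]`, made up of C6, O1 and the unlabelled oxygen. The other is the isocyanate `[O:3]=[C:4]=[N:9][CH2:5]c1ccc(-c2ccco2)cc1`, a chain of C5, N9, C4 and O3 with the aryl group on C5.

Counting the drawn changes, one bond forms and three break. C5 passes from C4 to N9: C5-N9 is the new bond, and C5-C4 breaks. N9-O1 breaks, and so does C6-O3, which opens the ring at two places. On the right side O1 is bonded to C6 alone and O3 to C4 alone. C4-O3 rises to a double bond, and O1-C6 rises to a double bond as well.

Each reaction energy is taken between the separate, relaxed molecules of the two sides; the energies are electronic, in the gas phase; the geometries come from B3LYP-D3(BJ)/def2-SVP and stay the same at both levels. From B3LYP/def2-SVP to B3LYP-D3(BJ)/def2-SVP this step's reaction energy goes from -41.6 kcal/mol to -38.4 kcal/mol; the shift is +3.2 kcal/mol. Over 256 counted steps of this class, the same change of level shifts the reaction energy by +3.5 kcal/mol in the median, by +3.2 kcal/mol to +4.2 kcal/mol in eight of ten; this step is among those counted and lies at the lower end of that span. On a further step of the class, add 3.5 kcal/mol to its reaction energy at B3LYP/def2-SVP to estimate the one at B3LYP-D3(BJ)/def2-SVP, with a margin of 0.7 kcal/mol (how far that span reaches from its median); such a margin covers the move from one level to the other and says nothing of the error left at the second. This step by the rule: -41.6 kcal/mol plus 3.5 kcal/mol comes to -38.1 kcal/mol; the calculation at B3LYP-D3(BJ)/def2-SVP has -38.4 kcal/mol, 0.3 kcal/mol away, inside the margin.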